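The groups at the reacting atoms stand in the drawing `COc1cccc([C@H:11]2[CH:6]=[CH:7][CH2:3][CH:1]=[CH:5]2)c1>>COc1cccc(-[c:11]2[cH:6][cH:7][cH:3][cH:1][cH:5]2)c1.[H][H]`: C11 carries H11 and a phenyl ring with a methoxy group meta to the link, and C3 carries H3 and one further hydrogen.

The step drawn here, read from left to right, is a loss of dihydrogen from a cyclohexa-1,4-diene to an arene.

The reactant `COc1cccc([CH:11]2[CH:6]=[CH:7][CH2:3][CH:1]=[CH:5]2)c1` is a six-membered carbocycle with two double bonds, C6-C7 and C1-C5. C11 and C3 are its two saturated ring carbons, and each is bonded to one end of both double bonds: C11 to C6 and C5, C3 to C7 and C1. On the product side stand two molecules. One is `COc1cccc(-[c:11]2[cH:6][cH:7][cH:3][cH:1][cH:5]2)c1`, a biaryl in which the former diene ring is a benzene ring, attached through C11 to the methoxy-bearing ring. The other is dihydrogen, `[H][H]`, whose single bond H11-H3 is the new bond of the step. The bonds H11-C11 and C3-H3 are gone. In the product C11 bears no hydrogen and C3 bears one. The ring bonds C11-C6, C11-C5, C7-C3 and C3-C1 are drawn single in the reactant, C6-C7 and C1-C5 double, and all six are bonds of the benzene ring in the product.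

The geometries come from B3LYP-D3(BJ)/def2-SVP and stay the same at both levels; by reaction energy is meant the difference between the separate, relaxed molecules of the two sides; the comparison is of electronic energies in the gas phase. From B3LYP-D3(BJ)/def2-SVP to B3LYP-D3(BJ)/def2-TZVP this step's reaction energy goes from -5.0 kcal/mol to -6.8 kcal/mol; that is a shift of -1.8 kcal/mol. In this class, with 117 steps counted, shifts run from -2.1 kcal/mol to -1.6 kcal/mol in eight cases of ten, with a median of -1.9 kcal/mol; among those counted, this step lies inside that span. As to a further step of the class, the reaction energy at B3LYP-D3(BJ)/def2-TZVP is estimated as the one at B3LYP-D3(BJ)/def2-SVP less 1.9 kcal/mol, give or take 0.3 kcal/mol (how far the span above reaches from its median); such a margin covers the move from one level to the other and says nothing of the error left at the second. This step by the rule: -5.0 kcal/mol less 1.9 kcal/mol comes to -6.9 kcal/mol, where B3LYP-D3(BJ)/def2-TZVP gives -6.8 kcal/mol; the difference, 0.1 kcal/mol, is inside the margin.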